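How high is the barrier to this one ring closure? I write the reaction down: `c1ccc2c(nc(cc2C(=O)N(C[CH:7]=[CH2:2])c2noc(C)[c:6]2)-c2ccccc2)c1>>c1c(-c2cc(c3ccccc3n2)C(=O)N2C[C@@H:7]([c:6]3c(onc23)C)[CH2:2])cccc1`. As drawn, the step is a closure of a five-membered ring by an aryl radical at an allyl group.

I begin with C6. It is a ring carbon with an open valence. That ring has five members, with oxygen and nitrogen among them. One neighbour of the radical carbon carries the methyl group. The other neighbour carries the amide nitrogen. That nitrogen bears the allyl group and the acyl group with the phenylquinoline. In the allyl group, C7 is the inner alkene carbon and C2 the terminal one.

One bond forms: C7-C6. No bond breaks. C2-C7 falls to a single bond. In the product the open valence sits on C2. The product also carries a new five-membered ring.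

How close have C7 and C6 come at the saddle point? How much has C2-C7 stretched there? The computation gives C7-C6 measuring 2.25 Å at the transition state, beside a C2-C7 distance of 1.35 Å at the saddle. On either side of that picture I have C2-C7 measuring 1.33 Å at the start of the path and C2-C7 measuring 1.48 Å at the path's product end. The closed ring has C7-C6 of length 1.50 Å at the path's product end.

Now the height. One thing comes before any energy: energies are gas-phase free energy (298 K and 1 atm, low modes after Grimme), counted from the path's first minimum. The energies and geometries were obtained with the neural network potential OrbMol v2. For this closure I get a barrier that comes to 3.4 kcal/mol. And where does the product lie? The ring closure shows a reaction energy of -33.2 kcal/mol from one end of the path to the other. The path was traced from a single initial conformer. The potential was built to copy ωB97M-V in def2-TZVPD.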